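The drawn reaction is `c1c(CC/[CH:2]=[CH:3]/C(c2cccc(c2)OC)=O)cccc1.[CH:5]1=[CH:6]C[CH:8]=[CH:9]1.FC(c1cc(NC(=S)Nc2cc(C(F)(F)F)cc(c2)C(F)(F)F)cc(C(F)(F)F)c1)(F)F>>[C@H:2]1([C@@H:3](C(=O)c2cc(ccc2)OC)[C@H:6]2C[C@@H:8]1[CH:9]=[CH:5]2)CCc1ccccc1.c1(C(F)(F)F)cc(NC(=S)Nc2cc(cc(C(F)(F)F)c2)C(F)(F)F)cc(C(F)(F)F)c1`, and the question is which bonds change, how high the barrier is, and how long the forming bonds are at the transition state.

In the substrate, C2 and C3 share the alkene. C3 carries the carbonyl carbon of a ketone that bears a methoxyphenyl ring, and C2 carries a chain of two methylene groups ending in a phenyl ring. The cyclopentadiene is a five-membered ring. Its double bonds are C8-C9 and C5-C6, joined through C9-C5. The diaryl thiourea stands unchanged on both sides of the arrow. In the product, C2-C8 and C3-C6 are new bonds. C3-C2, C8-C9 and C5-C6 drop to single bonds, and C9-C5 becomes double. As drawn, the step is a Diels-Alder reaction of an unsaturated carbonyl compound with a thiourea beside it.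

The forecaster saw the structures, the changing bonds, the method and what was asked, and no number. The forecaster reasoned that the diaryl thiourea should bind the ketone oxygen and make C2 more electrophilic. The forecaster reasoned that the largest acceptor orbital coefficient should lie on C2, and it expected C2-C8 to be the shorter forming bond at the saddle point. The forecaster assumed that the phenethyl chain on C2 would keep C2-C8 from becoming very short. The forecaster judged cyclopentadiene a reactive diene and expected the thiourea to lower the barrier. It expected the disubstituted alkene to counter that gain. The forecaster reasoned that partners associated in the reactant should remove any benefit of that association from the barrier.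

The neural network potential OrbMol v2 produced both geometries and energies. The potential was trained to match ωB97M-V/def2-TZVPD. A small network trained on like steps at the potential's target DFT level corrected geometries and energies alike. Gas-phase electronic energy is meant, counted from the minimum at the start of the path; at the reactant end the molecules form one complex.

Energy comes next. The overall step has an energy of reaction of -18.1 kcal/mol from one end of the path to the other, the products staying together as one complex. For the transition state the computation shows a barrier that comes to 20.1 kcal/mol. The blind guess of 13.0 kcal/mol for the barrier came out 7.1 kcal/mol too low. The barrier starts from one conformer and arrangement of the partners, and a lower one may exist.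

How far have the bonds changed at the saddle point? The bond orders are Wiberg values, taken from GFN2-xTB. The forming bonds show C2-C8 with a bond order of 0.41 at the saddle point and C3-C6 with a bond order of 0.16. The former alkene of the substrate has C3-C2 with a bond order of 1.41. The ring of the cyclopentadiene has C8-C9 with a bond order of 1.41, C5-C6 with a bond order of 1.55 and C9-C5 with a bond order of 1.36.

Now the lengths of the forming bonds. The optimised saddle point shows C2-C8 at 2.03 Å at the saddle, and the product has C2-C8 measuring 1.56 Å at the product end. The blind forecast of 2.10 Å for C2-C8 at the saddle point was 0.07 Å too long. The other forming bond appears with C3-C6 of length 2.52 Å at the saddle, and the product has C3-C6 of length 1.58 Å at the path's end. The blind guess of 2.62 Å for C3-C6 at the saddle lay 0.10 Å too long. Not drawn is a hydrogen bond at all three points, from a hydrogen on nitrogen of the diaryl thiourea to a carbonyl oxygen. Not drawn is a hydrogen bond at all three points, from another hydrogen on nitrogen of the diaryl thiourea to a carbonyl oxygen. The carbonyl group on the alkene lies away from the diene (exo), and the other approach is not told here.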